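At what point of its path does the saddle point of the step `C=[C:4]1[O:3][C:2](=O)[C@@:7]1(C)C(F)(F)F>>C=[C:4]=[O:3].C[C:7](C(F)(F)F)=[C:2]=O` lie, and where does that place it among steps of its class? Two bonds have to break, C7-C4 and C2-O3. C7-C2 rises to a double bond, and O3-C4 rises to a double bond. The step drawn here, read from left to right, is a [2+2] cycloreversion of a 4-alkylidene beta-lactone to two ketenes. The reactant `C=[C:4]1[O:3][C:2](=O)[C@@:7]1(C)C(F)(F)F` holds a four-membered ring made of C2, O3, C4 and C7. Going round it, C2 is bonded to O3, O3 to C4, C4 to C7 and C7 back to C2. C2 is a carbonyl carbon: it carries an exocyclic oxygen by a double bond, and with O3 it forms the ester linkage of the lactone. C4 carries an exocyclic methylene group by a double bond, and the methylene carbon bears two hydrogens. O3 carries nothing beyond its two ring bonds. C7 is the stereocentre of the reactant: it bears a methyl group and a trifluoromethyl group, and its two ring bonds go to C2 and C4, so it has four carbon neighbours and no hydrogen. The two groups on C7 therefore stand next to both C2 and C4, one of these being the carbonyl carbon and the other the carbon with the methylene group. The ring has four bonds, and the step sorts them into two pairs. C7-C4 and C2-O3 share no atom, and neither do C7-C2 and O3-C4. Cutting C7-C4 and C2-O3 leaves two fragments of two ring atoms each. One fragment holds O3 and C4 with the methylene group, and it is the ketene `C=[C:4]=[O:3]`. There C4 has a double bond to the methylene carbon and a double bond to O3, so the former ring oxygen is now the ketene oxygen. The other fragment holds C2 and C7 with the carbonyl oxygen and both groups of C7, and it is the ketene `C[C:7](C(F)(F)F)=[C:2]=O`. There C2 has a double bond to C7 and a double bond to its oxygen. The stereocentre at C7 is gone in this product, where C7 bears the methyl group, the trifluoromethyl group and the double bond to C2. One ring molecule thus gives two open-chain ketenes, the methylene group ending up on one and the methyl and trifluoromethyl groups on the other. Energies are electronic, at B3LYP-D3(BJ)/def2-SVP in the gas phase, counted from the minimum at the reactant end of the path; how far a bond has come means the share made of its change in Wiberg bond order between the path's two ends. This step's barrier is 53.2 kcal/mol and its reaction energy +22.9 kcal/mol. The saddle point has C7-C4 at 1.78 Å (bond order 0.58) and C2-O3 at 2.31 Å (bond order 0.15). There the two breaking bonds have come 63% of their way on the mean; in its class, 53 steps computed alike, the median is 57% and eight of ten lie between 54% and 62%: this step lies at the upper edge of that span, within a point of its end. Up to a reaction energy of +24.5 kcal/mol, their median, these steps make up the less uphill half, with saddle points at a median of 60%; the other half at 56%: in this class the bonds have come further at the saddle points of the less uphill steps; this step is of the less uphill half. Three classes, computed alike and ordered by their median reaction energies, each with that median and, behind it, the median of how far the bonds have come at its saddle points: a 1,3-dipolar cycloaddition of a sulfine (a thiocarbonyl oxide) to an alkyne, 633 steps: -56.9 kcal/mol, 30%; a gas-phase addition of the O-H bond of a single water or alcohol molecule across a carbonyl oxide, 45 steps: -31.3 kcal/mol, 27%; this step's class, 53 steps: +24.5 kcal/mol, 57%. In 0 of every 100 steps of this step's class the bond that stands in C7-C4's place is further along at the saddle point than the one in C2-O3's, in 98 the other way round; in 2 the two are level or no call can be made; in this step C2-O3 is the further along. Eight of ten or more of the steps of this step's class keep within 5 points of its median; allow for as much on a next step of the class. At the more reliable ωB97M-V/def2-TZVP the median reaction energy for the 1,3-dipolar cycloaddition of a sulfine to an alkyne would be about -49 kcal/mol in place of -56.9 kcal/mol.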